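Notes to self on a pair of ring openings. The methyl member is `C[c:7]1[n:9][n:5][nH:8][cH:1]1>>[H]/[N:8]=[CH:1]/[C-:7](C)[N+:9]#[N:5]` and the cyano member is `N#C[c:7]1[n:9][n:5][nH:8][cH:1]1>>[H]/[N:8]=[CH:1]/[C-:7](C#N)[N+:9]#[N:5]`. Reading the drawings: the reactant is a five-membered ring made of C1, C7, N9, N5 and N8. N8 carries a hydrogen, C1 carries a hydrogen, and C7 carries the group that varies, methyl in `C[c:7]1[cH:1][nH:8][n:5][n:9]1` and cyano in `N#C[c:7]1[cH:1][nH:8][n:5][n:9]1`. The one bond that breaks is N8-N5. The product is an open chain, drawn with a formal negative charge on C7 and a formal positive charge on N9, with N5 at the terminus and N8 as the nitrogen of an imine on C1. The varied group therefore sits on no atom of the breaking bond. C7 is bonded to N9 and to C1, and these two are the ring neighbours of N5 and N8.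

What would one guess from the drawings alone? The forecaster reasoned that neither substituent should matter much in the closed ring. It expected negative charge to grow on C7 at the transition state as the diazo unit takes shape. The forecaster argued that a cyano group could spread that charge onto its own nitrogen, and that this would help transition state and product alike. A methyl group was thought to offer no such help, and its weak donation might even work against the charge. The forecaster therefore expected the cyano member to have the lower barrier. It reasoned that the charge on C7 should be only partly developed at the transition state, so the gap was expected to stay below the full stabilisation of the product.

Convention for everything below: unless something else is named, an energy here is an electronic energy at ωB97X-D3/def2-TZVP in the gas phase, and a barrier is counted from the reactant as the data set optimised it. The energies at ωB97X-D3/def2-TZVP are those of the data set of Grambow, Pattanaik and Green; the set checked for each saddle point that the motion of the imaginary mode fits the bonds that change and reports no path followed down from any of them; bond orders, charges and any energy named at B3LYP-D3(BJ)/def2-SVP are ours, on the data set's geometries. On which member sits where: the blind forecast that the cyano member would have the lower barrier holds: the barrier in electronic energy at ωB97X-D3/def2-TZVP in the gas phase (above the reactant as the data set optimised it) for the cyano member, 32.1 kcal/mol, is lower than that for the methyl member, 36.7 kcal/mol. As for the size of the difference, the blind forecast of 3.5 kcal/mol for the gap by which the cyano member would lie below the other, both barriers taken in electronic energy at ωB97X-D3/def2-TZVP in the gas phase (above the reactant as the data set optimised it), came out 1.1 kcal/mol too small, which counts as a hit. Stated directly from the two computed barriers, the barrier in electronic energy at ωB97X-D3/def2-TZVP in the gas phase (above the reactant as the data set optimised it) of the cyano member lies 4.6 kcal/mol below that of the methyl member.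

Next, where the step comes out on the product side. In the calculation, the reaction energy in electronic energy at ωB97X-D3/def2-TZVP in the gas phase (between the two sides as the data set optimised them) for the methyl member, 27.2 kcal/mol, is higher than that for the cyano member, 23.7 kcal/mol. At this level the barriers differ by more than the reaction energies do, so the guess that the gap would stay below the full stabilisation of the product does not hold. On the position of the saddle point, the transition state is late in both members.

Now the two transition states side by side, atom by atom on the breaking bond. A definition before any charge: by bond order is meant the Wiberg bond order in the IAO basis, by charge the IAO charge, at B3LYP-D3(BJ)/def2-SVP on the data set's geometries. N8 is the atom that keeps its hydrogen and sits next to C1. For it the analysis finds that the charge on N8 at the transition state of the cyano member, -0.39 e, is more positive than that at the transition state of the methyl member, -0.42 e. N5 is the other atom of the bond, next to N9, which in turn is bonded to the substituted C7. There, the charge on N5 at the transition state of the cyano member, 0.01 e, is more positive than that at the transition state of the methyl member, -0.04 e.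

Does the charge on N5 at the transition state go along with the barrier in this pair?

In this pair the lower barrier in electronic energy at ωB97X-D3/def2-TZVP in the gas phase goes with the more positive charge on N5 at the transition state.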